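Nothing here is taken on trust, so begin at the reactant end of the path, where every bond still stands as drawn. The reaction as drawn is `C[CH:5]=[N+:1]=[N-:7].CO/[CH:9]=[CH:8]/C>>CO[C@@H:9]1[N:7]=[N:1][C@H:5](C)[C@H:8]1C`. One partner is `C[CH:5]=[N+:1]=[N-:7]`: C5 carries a methyl group and a hydrogen and is double-bonded to N1, N1 bears the formal positive charge, and N7, the terminal nitrogen, bears the formal negative charge. The other partner is `CO/[CH:9]=[CH:8]/C`: C8 and C9 share a double bond, C8 carries a methyl group and a hydrogen, and C9 carries a methoxy group and a hydrogen. As drawn, from left to right, this step is a 1,3-dipolar cycloaddition of a diazo compound to an alkene.

The labels say which atom meets which: C5-C8 forms and N7-C9 forms. C9 is then bonded to N7 and to the oxygen of the methoxy group, so the methyl-bearing carbons C5 and C8 end up as neighbours. C5-N1 drops to a single bond, and C8-C9 drops to a single bond. In `CO[C@@H:9]1[N:7]=[N:1][C@H:5](C)[C@H:8]1C` the formal charges are gone, C9, N7, N1, C5 and C8 make up the ring, and C5, C8 and C9 are stereocentres as drawn.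

The drawing carries no energies and no positions along the path, and those have to come from the calculation. Its terms need stating first. What follows is electronic energy at B3LYP-D3(BJ)/def2-SVP in the gas phase, with each barrier counted from the complex of the two partners, wherever nothing else is named. By bond order is meant the Wiberg bond order in the IAO basis, by charge the IAO charge.

Where does the transition state lie? 33% of the stretch of the path in which the bonds change lies before the transition state. The two forming bonds have made 32% of their change in bond order at the transition state, on average: by that measure (under 40% early, over 60% late) it is early; where it lies on the way, in per cent of the stretch, is another measure.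

How high is that transition state, then? The climb comes out as a barrier of 18.5 kcal/mol in electronic energy above the complex of the two partners at B3LYP-D3(BJ)/def2-SVP in the gas phase. Beside it stands a barrier of 20.8 kcal/mol in electronic energy above the complex of the two partners at ωB97M-V/def2-TZVP//B3LYP-D3(BJ)/def2-SVP in the gas phase.

How close have C5 and C8 come by now, and N7 and C9? The point at 52% of the stretch of the path in which the bonds change has an electronic energy at B3LYP-D3(BJ)/def2-SVP in the gas phase of 12.5 kcal/mol above the complex of the two partners, with 1.97 Å for C5-C8 (bond order 0.66), 2.22 Å for N7-C9 (0.48).

And what do the same two pairs of atoms, C5 with C8 and N7 with C9, show further along? The point at 96% of that stretch has an energy of -21.8 kcal/mol, with 1.57 Å for C5-C8 (bond order 0.96), 1.71 Å for N7-C9 (0.83). At 96% of that stretch the path is not yet at its end: the energy there lies 6.8 kcal/mol above the minimum at the product end of the path. For the whole step, the calculation finds a reaction energy that comes to -28.6 kcal/mol in electronic energy between the minima at the two ends of the path at B3LYP-D3(BJ)/def2-SVP in the gas phase. On the same geometries the more reliable ωB97M-V/def2-TZVP gives this step a reaction energy of -37.3 kcal/mol.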